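Let us put on the board what the forecaster can see, and what stays hidden. Visible are two drawings. The reactant is `C[O:1][NH:7][CH2:9][N:4](C)C`. The product is `C[O:1][CH2:9][NH:7][N:4](C)C`. Visible too are the list of bonds that change and the method. Hidden is every number of the calculation.

We read the drawings ourselves. In the reactant the methoxy oxygen O1 is bonded to N7, N7 bears a hydrogen and is bonded to the methylene carbon C9, and C9 is bonded to the dimethylamino nitrogen N4. In the product O1 is bonded to C9, C9 to N7, and N7 to N4. Four bonds change: N4-N7 forms, C9-O1 forms, C9-N4 breaks, N7-O1 breaks. The four reacting atoms make a ring of four at the saddle point, and nothing leaves the molecule.

Now the reasoning from the drawings alone. The forecaster pictured a four-centre exchange in which all four bonds would be partly made or partly broken at once. It reasoned that the lone pairs on O1 and N4 would stabilise positive character on C9. It thought the nitrogen-oxygen bond weak, so that breaking it should cost little. The forecaster argued that a square arrangement of four atoms would give poor overlap, so that the barrier should be costly all the same. The forecaster expected the ring's geometric demand to keep both forming bonds long and the arrangement balanced, and it guessed a central transition state.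

What does the saddle point look like? The calculation gives 1.68 Å for N4-N7 and 2.14 Å for C9-O1 and 1.61 Å for C9-N4 and 2.24 Å for N7-O1 at the transition state. To turn distances into bonding we need a convention: the charges are IAO charges and the bond orders are of Wiberg's kind, in the IAO basis, at B3LYP-D3(BJ)/def2-SVP on the data set's geometries. With that in hand, the forming pair: the bond order of N4-N7 at the transition state, 0.69, is larger than that of C9-O1, 0.20. For the breaking pair, the bond order of N7-O1 at the transition state, 0.21, is smaller than that of C9-N4, 0.70. On how far each forming bond has come: N4-N7 has made 70% of its change in bond order at the transition state, and C9-O1 has made 19% of its change in bond order. For the breaking bonds, C9-N4 has made 30% of its change in bond order, and N7-O1 has made 85% of its change in bond order. Within each pair, then, the arrangement is less balanced than the forecaster expected. Over the whole ring, on average the four forming and breaking bonds stand at 51% of their change in bond order, and the calculation gives a synchronicity of 0.66 at the transition state. The charges on the oxygen and the carbon come out as -0.68 e on O1 at the transition state and 0.04 e on C9.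

Next we ask how high this picture stands, and for that we fix what an energy means: unless something else is named, an energy here is an electronic energy at B3LYP-D3/TZVP in the gas phase, and a barrier is counted from the reactant as the data set optimised it on its own. Bond orders and charges are ours, at B3LYP-D3(BJ)/def2-SVP on the geometries of the RGD1 data set; the energies are that set's own, at B3LYP-D3/TZVP; the set assigned the saddle point to this reaction with a trained classifier, and it reports no path followed from it at a DFT level. The calculation gives a barrier of 67.9 kcal/mol in electronic energy at B3LYP-D3/TZVP in the gas phase (above the reactant as the data set optimised it on its own). Between the two sides it gives a reaction energy of -14.2 kcal/mol in electronic energy at B3LYP-D3/TZVP in the gas phase (between the molecules of the two sides, each as the data set optimised it on its own). For the way back we find a reverse barrier in electronic energy at B3LYP-D3/TZVP in the gas phase (above the product as the data set optimised it on its own) that comes to 82.1 kcal/mol.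

Now we go down the board item by item. On the height: the blind forecast of 45.0 kcal/mol for the barrier in electronic energy at B3LYP-D3/TZVP in the gas phase (above the reactant as the data set optimised it on its own) was 22.9 kcal/mol too low. On the nitrogen-nitrogen distance: the blind forecast of 1.80 Å for N4-N7 at the transition state was 0.12 Å too long, which counts as a hit. On the carbon-oxygen distance: the forecast of 1.90 Å for C9-O1 was 0.24 Å too short. On the position of the saddle point: the blind forecast that the transition state would be central holds: the saddle point is central.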